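`C[CH:9](C)[O:8][C@@H:3](C)[O:2]O`

Bonds to make and break at C3, O2, C9 and O8, with the labels as in `C[CH:9](C)[O:8][C@@H:3](C)[O:2]O>>C[CH:3]=[O:8].C[CH:9](C)[O:2]O`. Sorted by what happens to the bonds, this step stands with steps that start from one molecule, from two public data sets, recomputed at one level, in which likewise a carbon-oxygen bond forms, two carbon-oxygen bonds break and a carbon-oxygen single bond becomes a double bond. The sorting looks at the changing bonds and at which of them share an atom, at nothing beyond in the molecule; the members hold up to 10 non-hydrogen atoms. The one starting molecule is `C[CH:9](C)[O:8][C@@H:3](C)[O:2]O`. C3 is the stereocentre as drawn, and it carries a methyl group, a hydrogen and two oxygens, O8 and O2. O8 is an ether oxygen, bonded to C3 on one side and to C9 on the other. C9 is the methine carbon of an isopropyl group, with two methyl groups and a hydrogen on it. O2 belongs to a hydroperoxide end: it is bonded to C3 and to a further oxygen, and that oxygen carries a hydrogen. C9-O2 forms. C9-O8 breaks. C3-O2 breaks. C3-O8 rises to a double bond. At the saddle point the reacting atoms form a ring of four atoms, running C9, O8, C3, O2. Two molecules come out of the step. One is acetaldehyde, `C[CH:3]=[O:8]`, in which O8 is the carbonyl oxygen on C3. The other is isopropyl hydroperoxide, `C[CH:9](C)[O:2]O`, in which C9 now bears O2. Measured from the minimum at the reactant end of the path, the two barriers share one level, B3LYP-D3(BJ)/def2-SVP in the gas phase, which also gave geometries and harmonic frequencies; in this class one molecule passes through the saddle point. The zero-point energy is the vibrational energy left at absolute zero; the saddle point's share less the starting point's is added to the electronic barrier. For this step the calculation gives 63.9 kcal/mol in electronic energy and 60.2 kcal/mol with zero-point energy: its correction is -3.7 kcal/mol. -2.7 kcal/mol is the median correction over 110 of the class's steps, and -3.4 kcal/mol to -1.6 kcal/mol holds four in five of them; the step told here lies under that range. With only the electronic barrier of a further step in hand: take off 2.7 kcal/mol, keep 1.1 kcal/mol as margin; at least four of five counted steps lay inside. What the median correction gives here, 61.2 kcal/mol, misses the computed 60.2 kcal/mol by 1.0 kcal/mol: inside the margin; the margin is the longer of that range's two sides from the median, so a step beyond the end nearer the median can still lie inside it.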